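Question: for the step below, how long are the two forming bonds at the transition state, where on the path does that transition state lie, and how high is the barrier?

The forecaster could see the structures, the bonds that change, the level and the medium, and it could see no number of the calculation. The step as drawn is `COC(=O)[N:7]=[N+:2]=[N-:9].CCC[C:1]#[C:4]C>>CCC[c:1]1[n:7](C(=O)OC)[n:2][n:9][c:4]1C`. As drawn, from left to right, this step is a 1,3-dipolar cycloaddition of an azide to an alkyne. Partner A is `COC(=O)[N:7]=[N+:2]=[N-:9]`, which bears N2, N7 and N9, and partner B is `C[C:4]#[C:1]CCC`, which bears C1 and C4.

In partner A the chain of three nitrogens runs from N7 through N2 to N9, and N7 carries the ester group. In partner B a triple bond joins C1 and C4; C1 carries the propyl group and C4 the methyl group. The two forming bonds are N7-C1 and N9-C4. The product `CCC[c:1]1[c:4](C)[n:9][n:2][n:7]1C(=O)OC` holds a ring of five atoms. In that ring N7 still carries the ester group, C1 the propyl group and C4 the methyl group, and N2 sits between N7 and N9.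

On the lengths, the forecaster reasoned that the ester group on N7 would withdraw electron density from partner A and lower its unoccupied orbitals. It expected partner A to act as the electron-poor partner and partner B as the electron-rich one. The largest lobe of the unoccupied orbital should then sit on the terminal nitrogen N9, and N9-C4 should be the shorter of the two forming bonds at the transition state. The forecaster thought that N7-C1 would stay longer at the nitrogen that carries the ester, and it judged that the propyl group on C1 would add to that difference. The alkyl groups should be small enough to keep the difference between the two lengths moderate.

On the position, the forecaster assumed that the step would sit midway along its path with the ring already clearly shaped, and it concluded that the transition state would be central.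

On the barrier, the forecaster argued that partner A must bend and partner B must distort before bonding. It reasoned that the ester group and the alkyl groups would ease that cost only in part. The forecaster reasoned that two molecules combining into one would lose translational and rotational freedom, and it expected this loss to add to the electronic barrier in free energy.

The calculation now takes the same questions in turn. The path runs in one stage. The saddle point on that path is the place to begin, and the forming bonds are the thing to look at there.

The optimised structure has N7-C1 measuring 2.27 Å at the transition state. The forecast of 2.30 Å for N7-C1 proved 0.03 Å too long, which counts as a hit. The second forming bond appears in the same structure as N9-C4 measuring 2.14 Å. The forecast of 2.12 Å for N9-C4 proved 0.02 Å too short, which counts as a hit. The finished ring has N7-C1 measuring 1.39 Å at the product end of the path and N9-C4 measuring 1.38 Å.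

The next question concerns the bonding at the saddle point. Bond orders are Wiberg bond orders in the IAO basis and charges are IAO charges, at B3LYP-D3(BJ)/def2-SVP. In these terms the transition state has N7-C1 with a bond order of 0.22 at the transition state and N9-C4 with a bond order of 0.31. Inside the two partners the same structure has N2-N9 with a bond order of 2.16 and C1-C4 with a bond order of 2.46. N7-C1 has covered 19% of the way to its product bond order, and N9-C4 has covered 24% of the way to its product bond order. The two forming bonds have made 22% of their change in bond order on average. For the position on the path, the blind forecast that the transition state would be central does not hold: the saddle point is early.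

The electrons of the two partners come next. Partner A has the HOMO of partner A at -8.2 eV at B3LYP-D3(BJ)/def2-SVP and the LUMO of partner A at -1.5 eV at B3LYP-D3(BJ)/def2-SVP. Partner B has the HOMO of partner B at -6.7 eV at B3LYP-D3(BJ)/def2-SVP and the LUMO of partner B at 1.3 eV at B3LYP-D3(BJ)/def2-SVP. The gap from the HOMO of partner A to the LUMO of partner B at B3LYP-D3(BJ)/def2-SVP, 9.5 eV, is larger than the gap from the HOMO of partner B to the LUMO of partner A at B3LYP-D3(BJ)/def2-SVP, 5.2 eV. Partner A has taken up 0.13 e of charge at the transition state, and partner B has given up 0.13 e of charge at the transition state.

The barrier remains. For everything in energy, energies are given in free energy (harmonic, 1 atm) at M06-2X/def2-TZVP//B3LYP-D3(BJ)/def2-SVP in the gas phase and a barrier is counted from the separated molecules, unless something else is named. The cost of reaching the saddle point can be split by partner. The electronic distortion energy of partner B at B3LYP-D3(BJ)/def2-SVP in the gas phase, 9.0 kcal/mol, is smaller than that of partner A, 22.3 kcal/mol. Contact between the partners brings an electronic interaction energy of -16.7 kcal/mol between the two distorted partners at the transition state at B3LYP-D3(BJ)/def2-SVP in the gas phase. The 22.3 kcal/mol of electronic energy to distort partner A, the 9.0 kcal/mol of electronic energy to distort partner B and the electronic interaction energy of -16.7 kcal/mol between them add up to the barrier of 14.6 kcal/mol in electronic energy above the separated molecules at B3LYP-D3(BJ)/def2-SVP in the gas phase.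

The medium is the next thing to vary. The barrier, counted from the separated molecules, rises by 2.1 kcal/mol on the way from the gas phase into a conductor-like polarizable continuum model of acetonitrile, at B3LYP-D3(BJ)/def2-SVP, in electronic energy. The barrier, counted from the separated molecules, rises by 1.2 kcal/mol on the way from the gas phase into a conductor-like polarizable continuum model of toluene, at B3LYP-D3(BJ)/def2-SVP, in electronic energy.

Over the whole step the calculation has a reaction energy that comes to -43.4 kcal/mol between the separate, relaxed molecules of the two sides, in free energy (harmonic, 1 atm) at M06-2X/def2-TZVP//B3LYP-D3(BJ)/def2-SVP in the gas phase. The free-energy barrier closes the answer. Level after level on the same structures (the saddle point and the minima on both sides, from B3LYP-D3(BJ)/def2-SVP), the barrier in free energy (harmonic, 1 atm) above the separated molecules in the gas phase reads 27.5 kcal/mol at B3LYP-D3(BJ)/def2-SVP, 28.2 kcal/mol at PBE0-D3(BJ)/def2-SVP, 33.8 kcal/mol at ωB97X-D/6-311+G(d,p), 36.2 kcal/mol at ωB97X-D/def2-TZVP and 37.2 kcal/mol at M06-2X/def2-TZVP. The blind forecast of 36.0 kcal/mol for the barrier in free energy (harmonic, 1 atm) above the separated molecules at M06-2X/def2-TZVP//B3LYP-D3(BJ)/def2-SVP in the gas phase proved 1.2 kcal/mol too low, which counts as a hit.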